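`C[C:3](Cl)=[C:7]=O.CC(C)[CH:4]=[O:5]`

As drawn, carbon C3 of chloromethylketene, `C[C:3](Cl)=[C:7]=O`, carries a methyl group and a chlorine atom and is doubly bonded to C7. C7 is in turn doubly bonded to an oxygen atom and bears no other group. The second molecule is isobutyraldehyde, `CC(C)[CH:4]=[O:5]`. Its carbonyl carbon C4 carries one hydrogen and an isopropyl group and is doubly bonded to O5. The branching carbon of the isopropyl group stands directly on C4, and the two methyl groups of that isopropyl group lie one atom further out. Neither molecule has a stereocentre as drawn.

The whole change is written as `C[C:3](Cl)=[C:7]=O.CC(C)[CH:4]=[O:5]>>CC(C)[C@@H:4]1[C@@:3](C)(Cl)[C:7](=O)[O:5]1`. In this one step, C3-C4 forms between the substituted end carbon of the first molecule and the aldehyde carbon, C7-O5 forms between the central carbon of the first molecule and the aldehyde oxygen, C3-C7 drops to a single bond, and C4-O5 drops to a single bond.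

The product, `CC(C)[C@@H:4]1[C@@:3](C)(Cl)[C:7](=O)[O:5]1`, is a cyclic ester with a four-membered ring of three carbons and one oxygen. The ring runs from C3 to C4, on to O5, on to C7 and back to C3. Every group stays on the atom that carried it. C3 now holds the methyl group and the chlorine atom beside its two ring bonds, and it bears no hydrogen. C4 holds its hydrogen and the isopropyl group beside its two ring bonds. C7 keeps its oxygen as the carbonyl group of the ester, and O5 is the ring oxygen of that ester. C3 and C4 are stereocentres in the product, and the drawing specifies the configuration at both. The drawn structures fix connectivity and configuration, and they carry no energy.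

A card of this reaction's class is counted over 32 reactions that we have computed ourselves, each with a path that joins its two ends; each is, as drawn, a [2+2] cycloaddition of a ketene with a carbonyl compound to a beta-lactone; all of them pair a disubstituted ketene with an aliphatic aldehyde, and vary in the second group, beside methyl, on the ketene's end carbon and in the group on the aldehyde's carbonyl carbon. Energies are electronic energies at ωB97M-V/def2-TZVP//B3LYP-D3(BJ)/def2-SVP in the gas phase; a barrier counts from the separated molecules. From 16.3 kcal/mol to 26.7 kcal/mol run the middle eight tenths of the card's barriers; the median of all is 22.8 kcal/mol. Tried on its own members, each left out in turn, the median of the others misses the calculated barrier by 3.5 kcal/mol on the mean; 25% of these estimates lie within two kcal/mol. The card's estimate for this reaction, made without it, comes to 22.9 kcal/mol. Its calculated barrier is 19.9 kcal/mol. This barrier lies inside the span in which eight of ten of the card's barriers lie. The estimate missed by 3.0 kcal/mol, too high; that is about as large as the card's mean error of 3.5 kcal/mol. At the saddle point, for C3-C4 eight of ten of the card's reactions have 2.13 Å to 2.56 Å, the card estimates 2.35 Å, and the calculation gives 2.36 Å; for C7-O5 eight of ten of the card's reactions have 1.66 Å to 2.14 Å, the card estimates 1.85 Å, and the calculation gives 1.83 Å. As judged by how far its bonds have changed, the saddle point is early.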